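Two bonds have to be made, and the labels on this reaction name them: `O=c1o[c:5](C(F)(F)F)[cH:4][cH:7][cH:1]1.CO[C:9]#[C:3]C>>CO[C:9]1=[C:3](C)[C@:5]2(C(F)(F)F)OC(=O)[C@H:1]1[CH:7]=[CH:4]2`. The step drawn here, read from left to right, is a Diels-Alder reaction of a 2-pyrone with an alkyne.

C1-C9 and C5-C3 are the new bonds. No pair of atoms bonded on the left stands apart on the right, and nothing breaks outright. The changes elsewhere are changes of bond multiplicity, seen once the ring of the left-hand molecule is written with localised bonds: double at C4-C5 and at C1-C7, single at C7-C4.

That molecule is the pyrone, a six-membered ring of five carbons and one oxygen, with a carbonyl carbon beside the oxygen, which makes it a cyclic ester. C5 is the ring carbon on the other side of that oxygen and carries the trifluoromethyl group. C4 and C7 carry one hydrogen each, and so does C1, which is bonded to the carbonyl carbon.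

The other molecule is a short alkyne. C9 carries a methoxy group and C3 carries a methyl group.

The right-hand side is one molecule, a bicyclic lactone with C5 and C1 as bridgeheads. Three two-atom bridges join them: the ring oxygen with the carbonyl carbon, C3 with C9, and C4 with C7. C9-C3 drops to a double bond, which makes that bridge an enol ether. C1-C7 drops to a single bond, C4-C5 drops to a single bond, and C7-C4 rises to a double bond. C5 is now bonded to the ring oxygen, the carbon of the trifluoromethyl group, C4 and C3.

The two levels differ in how the energy is computed, not in the structures: the geometries are those of B3LYP-D3(BJ)/def2-SVP; the comparison is of electronic energies in the gas phase; each reaction energy is taken between the separate, relaxed molecules of the two sides. For this step the calculation gives a reaction energy of -44.3 kcal/mol at B3LYP-D3(BJ)/def2-SVP and of -36.4 kcal/mol at B3LYP-D3(BJ)/def2-TZVP: a shift of +7.9 kcal/mol. Within the class, over 389 counted steps, the shift has its median at +7.0 kcal/mol; +6.3 kcal/mol to +8.0 kcal/mol holds eight of ten; this step is among those counted and lies inside that span. On a further step of the class, the estimate of the reaction energy at B3LYP-D3(BJ)/def2-TZVP is the value at B3LYP-D3(BJ)/def2-SVP plus 7.0 kcal/mol, allowing 1.0 kcal/mol, as far as that span reaches from the median; that margin is on the change of level alone. Worked on this step, -44.3 kcal/mol plus 7.0 kcal/mol makes -37.3 kcal/mol; the calculation at B3LYP-D3(BJ)/def2-TZVP has -36.4 kcal/mol, a gap of 0.9 kcal/mol, inside the margin. B3LYP-D3(BJ)/def2-TZVP puts this step's reaction energy too high: on the same geometries ωB97M-V/def2-TZVP gives -47.4 kcal/mol.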